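In the diazo compound `C[CH:5]=[N+:4]=[N-:1]`, C5 carries a methyl group and one hydrogen and is doubly bonded to N4, the central nitrogen, which bears the formal positive charge; the terminal nitrogen N1 bears the formal negative charge. In the quinone `CC(=O)[C:3]1=[CH:7]C(=O)C=CC1=O`, the ring double bond that reacts is C3-C7. C3 carries an acetyl group and is bonded to a ring carbonyl carbon as well. C7 carries one hydrogen and is bonded to the other ring carbonyl carbon. The remaining ring double bond, between two carbons that each carry a hydrogen, stands unchanged in the product as drawn.

The step as drawn is `C[CH:5]=[N+:4]=[N-:1].CC(=O)[C:3]1=[CH:7]C(=O)C=CC1=O>>CC(=O)[C@:3]12C(=O)C=CC(=O)[C@H:7]1[N:1]=[N:4][C@H:5]2C`. The two molecules join at both ends of the diazo unit: C5 bonds to C3, the carbon with the acetyl group, and N1 bonds to C7. C5-C3 forms and N1-C7 forms in the same step. C5-N4 drops to a single bond and C3-C7 drops to a single bond, while N4-N1 is drawn as a double bond on both sides. The formal charges of the diazo unit are gone, for the product as drawn bears none. The product is bicyclic: the six-membered carbon ring of the quinone shares the C3-C7 bond with a new ring that holds N1 and N4. C3 has four carbon neighbours in the product: the acetyl carbon, the ring carbonyl carbon, C7 and C5. C5 keeps its methyl group and its hydrogen, and C7 keeps its hydrogen. At the transition state the reacting atoms form a ring of five atoms.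

Energies are electronic, at B3LYP-D3(BJ)/def2-SVP; the barrier is counted from the complex of the two partners; each number in a solvent rests on single points at the gas-phase geometries and is set against the gas phase; 0.5 kcal/mol or less counts as about the same. The calculation finds a barrier of 10.6 kcal/mol in the gas phase. In the conductor-like model acetonitrile lowers the barrier by 1.7 kcal/mol and toluene lowers it by 0.9 kcal/mol. In SMD acetonitrile lowers the barrier by 1.5 kcal/mol and toluene lowers it by 0.3 kcal/mol: the second counts as about the same as in the gas phase. Between the conductor-like model and SMD the barrier differs most for toluene: by 0.6 kcal/mol, SMD's being the higher. By charge is meant the IAO charge. The labelled atoms are the carbon C5 and the nitrogens N4 and N1 of the diazo unit and the ring carbons C3 and C7 of the quinone: at them C5-C3 and N1-C7 form, C5-N4 drops to a single bond, C3-C7 drops to a single bond, and N4-N1 is the bond drawn double on both sides. The labelled atoms bear 0.27 e less charge, whatever its sign, at the transition state than at the reactant end of the path. Of every 100 steps computed alike whose labelled atoms bear over 0.10 e less charge, signs aside, at the transition state, acetonitrile in the conductor-like model lowers the barrier in 31, leaves it about the same in 36 and raises it in 33: this step is one of the 31 with the lower barrier; in SMD acetonitrile lowers this step's barrier.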